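`[c:3]1(c([cH:10][cH:6][c:12]([cH:9]1)C(F)(F)F)C(Nc1c[nH]c(=O)c(-c2ccc(cc2)OCC)c1)=O)[O:8][C:5]([CH:7]=[CH2:2])(C)C`

The question is how high the barrier of the step below is and how long C2-C9 and C5-O8 are at its transition state. The forecaster could see the structures and the bonds that change, and it could see no number of the calculation. The step as drawn is `[c:3]1(c([cH:10][cH:6][c:12]([cH:9]1)C(F)(F)F)C(Nc1c[nH]c(=O)c(-c2ccc(cc2)OCC)c1)=O)[O:8][C:5]([CH:7]=[CH2:2])(C)C>>O=c1c(-c2ccc(OCC)cc2)cc(c[nH]1)NC(=O)C1=[CH:10][CH:6]=[C:12](C(F)(F)F)[C@@H:9]([CH2:2][CH:7]=[C:5](C)C)[C:3]1=[O:8]`. The drawing shows a Claisen rearrangement of an allyl aryl ether.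

In the reactant, O8 joins the ring carbon C3 to C5, and C5 carries two methyl groups and the vinyl group made of C7 and C2. C9 is the ring carbon between C3 and C12, and C12 bears the trifluoromethyl group. In the product C2-C9 forms and C5-O8 breaks, O8-C3 rises to a double bond, C7-C5 turns into a double bond and C2-C7 drops to a single bond. In the product C9 carries a hydrogen and the chain of C2, C7 and C5.

The forecaster reasoned that the product is a dearomatised keto tautomer and that this loss should make the step costly. It reasoned that the two methyl groups on C5 weaken the carbon-oxygen bond and stabilise the partial positive charge there. It expected these methyl groups to bring the barrier below that of the unsubstituted allyl aryl ether. The forecaster pictured a dissociative transition state with an allyl cation paired with a phenoxide. The forecaster argued that the amide carbonyl and the trifluoromethyl group make the aryloxy fragment a better leaving group. It expected early cleavage of C5-O8 and a stretched bond at the saddle point. It thought the same two groups make C9 less nucleophilic. It expected C2-C9 to be somewhat longer than C5-O8 at the transition state.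

Both energies and geometries were produced by OrbMol v2 (a neural network potential). Throughout, barriers start from the minimum on the reactant side, in gas-phase electronic energy.

How high is the step? The computation shows a barrier that comes to 29.6 kcal/mol. The blind guess of 30.0 kcal/mol for the barrier came out 0.4 kcal/mol too high. The path was followed from a single starting conformer.

Next come the bonds at the transition state, and here bond orders are Wiberg values, taken from GFN2-xTB. The two bonds that form and break show a C2-C9 bond order of 0.29 at the saddle point and a C5-O8 bond order of 0.20. The ring bonds show a C3-C9 bond order of 1.20, a C9-C12 bond order of 1.28 and a C12-C6 bond order of 1.52. At O8 the saddle point has an O8-C3 bond order of 1.45. The chain shows a C7-C5 bond order of 1.41 and a C2-C7 bond order of 1.50.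

Now the lengths. The bond that forms comes out with C2-C9 of length 1.57 Å at the path's end and C2-C9 measuring 2.24 Å at the saddle point. The forecast of 2.50 Å for C2-C9 turned out 0.26 Å too long. The bond that breaks comes out with C5-O8 at 1.47 Å at the reactant end of the path and C5-O8 measuring 2.25 Å in the transition structure. The guess of 2.45 Å for C5-O8 lay 0.20 Å too long. The potential was trained to match ωB97M-V/def2-TZVPD. The energy of the saddle point was lowered by three tenths of a kcal/mol, to agree with DFT on steps of this kind. A hydrogen bond that is not drawn joins a hydrogen on nitrogen to O8 at all three points.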